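The frontier orbital energies of the two molecules in `CC[CH:1]=[N+:7]=[N-:3].COC[CH:9]=[S:4]>>CC[C@@H:1]1[N:7]=[N:3][C@@H:9](COC)[S:4]1` are where this walk starts. The step drawn here, read from left to right, is a 1,3-dipolar cycloaddition of a diazo compound to a thiocarbonyl group. Partner A is `CC[CH:1]=[N+:7]=[N-:3]`, which bears C1, N3 and N7, and partner B is `COC[CH:9]=[S:4]`, which bears S4 and C9. One convention for all that comes: unless the sentence names something else, read every energy as free energy (low modes after Grimme, 1 atm) at B3LYP-D3(BJ)/def2-TZVP on geometries from B3LYP-D3(BJ)/def2-SVP in the gas phase and every barrier as measured from the separated molecules.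

Which partner can give electrons to which? Partner A has the HOMO of partner A at -5.7 eV at B3LYP-D3(BJ)/def2-SVP and the LUMO of partner A at -1.2 eV at B3LYP-D3(BJ)/def2-SVP. Partner B has the HOMO of partner B at -6.2 eV at B3LYP-D3(BJ)/def2-SVP and the LUMO of partner B at -2.4 eV at B3LYP-D3(BJ)/def2-SVP. Each occupied orbital pairs with the empty orbital across the way, and the gap from the HOMO of partner A to the LUMO of partner B at B3LYP-D3(BJ)/def2-SVP, 3.3 eV, is smaller than the gap from the HOMO of partner B to the LUMO of partner A at B3LYP-D3(BJ)/def2-SVP, 5.0 eV.

Which atoms have to meet? In partner A, C1 bears an ethyl group and one hydrogen and is double-bonded to N7, the middle nitrogen, which carries the formal plus charge. N3, the end nitrogen, carries the formal minus charge. In partner B, S4 is double-bonded to C9, which bears one hydrogen and a methoxymethyl group. The drawing pairs C1 with S4 and N3 with C9: C1-S4 forms and N3-C9 forms. C1-N7 drops to a single bond, and S4-C9 drops to a single bond. The product ring has five atoms: C1, N7, N3, C9 and S4.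

What does the saddle point look like? The optimised structure has C1-S4 at 2.51 Å and N3-C9 at 2.30 Å at the transition state. Next come C1-S4 at 1.85 Å at the product end of the path and N3-C9 at 1.48 Å.

Charges are IAO charges and bond orders are Wiberg bond orders in the IAO basis, at B3LYP-D3(BJ)/def2-SVP. How far has each new bond come at the saddle point? C1-S4 has made 26% of its change in bond order at the transition state, and N3-C9 has made 23% of its change in bond order. Along the path C1-S4 and N3-C9 change together, and along the path the bonds change in one stage.

What has become of the bonds already present in the partners? The same structure carries a bond order of 1.35 for C1-N7 at the transition state, a bond order of 1.60 for S4-C9 and a bond order of 2.28 for N7-N3. Where does that place the saddle point between the two ends? The transition state is early.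

Which way does charge run on the way there? Partner A has given up 0.20 e of charge at the transition state, and partner B has taken up 0.20 e of charge at the transition state.

What does it cost to bend each partner into shape? The electronic distortion energy of partner A at B3LYP-D3(BJ)/def2-SVP in the gas phase, 10.1 kcal/mol, is larger than that of partner B, 3.7 kcal/mol. Against that cost stands an electronic interaction energy of -18.8 kcal/mol between the two distorted partners at the transition state at B3LYP-D3(BJ)/def2-SVP in the gas phase.

How high is the climb? The calculation gives a 12.1 kcal/mol barrier above the separated molecules, in free energy (low modes after Grimme, 1 atm) at B3LYP-D3(BJ)/def2-TZVP//B3LYP-D3(BJ)/def2-SVP in the gas phase.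

And where does the step end? The computed profile closes with a -15.8 kcal/mol reaction energy between the separate, relaxed molecules of the two sides, in free energy (low modes after Grimme, 1 atm) at B3LYP-D3(BJ)/def2-TZVP//B3LYP-D3(BJ)/def2-SVP in the gas phase. For steps of this kind the more reliable ωB97M-V/def2-TZVP puts the reaction energy about 9 kcal/mol lower than B3LYP-D3(BJ)/def2-TZVP does, which would make it about -25 kcal/mol in free energy for this step.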